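`CC(C)[n:9]1[n:8][c:5](-c2ccccc2)[o:7][c:6]1=O`

In the step as drawn, an isopropyl group sits on N9, a phenyl group sits on C5, and C6 carries a carbonyl oxygen: `CC(C)[n:9]1[n:8][c:5](-c2ccccc2)[o:7][c:6]1=O>>CC(C)[N-:9][N+:8]#[C:5]c1ccccc1.O=[C:6]=[O:7]`. The step drawn here, read from left to right, is a loss of carbon dioxide from a 1,3,4-oxadiazol-2(3H)-one to a nitrile imine.

What does the ring of the reactant hold? It is a five-membered ring whose atoms run N9, N8, C5, O7, C6 and back to N9. N9 is bonded to N8, to C6 and to the isopropyl group, and it carries no hydrogen. N8 bears no substituent and stands between N9 and C5. C5 stands between N8 and O7 and holds the phenyl group as its one substituent. C6 stands between O7 and N9, and the carbonyl oxygen outside the ring is its third neighbour. The reactant has no formal charge on any atom.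

Which bonds are lost? Two ring bonds break, C5-O7 and N9-C6. These are the two links that join the atoms C6 and O7 to the chain N9, N8, C5, and the five-membered ring opens at both.

What is new in the products? C6-O7 rises to a double bond, and C6 now bears two double-bonded oxygens, O7 and the former carbonyl oxygen, as carbon dioxide. C5-N8 rises to a triple bond as drawn. The open chain carries a formal positive charge on N8 and a formal negative charge on N9, with the isopropyl group still on N9 and the phenyl group still on C5.

Electronic energies in the gas phase, barriers from the reactant at its lowest located minimum; both levels on geometries from B3LYP-D3(BJ)/def2-SVP. Between B3LYP-D3(BJ)/def2-SVP and ωB97M-V/def2-TZVP this step's barrier moves by +5.7 kcal/mol: from 54.3 kcal/mol to 60.0 kcal/mol. Eight of ten of the 54 steps of its class computed alike show a move between +5.1 kcal/mol and +6.7 kcal/mol, with a median of +5.6 kcal/mol: this step lies inside that span. What to allow for on a next step of this class computed alike: 1.1 kcal/mol around the barrier at B3LYP-D3(BJ)/def2-SVP with the class's median added, as in eight of ten or more of these steps. For this step too the sum came within the allowance: 59.9 kcal/mol, 0.1 kcal/mol from its barrier at ωB97M-V/def2-TZVP; taken as it is, the barrier at B3LYP-D3(BJ)/def2-SVP misses that at ωB97M-V/def2-TZVP by 5.7 kcal/mol; this step is itself among the 54 steps counted.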